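`c1coc([C:10]2=[CH:9][CH2:4][CH2:12][CH:7]=[CH:11]2)c1.[CH2:3]=[CH2:13]`

On C10 of the six-membered ring in `C1=CC(c2ccco2)=CCC1` sits a furan ring, joined through the furan carbon next to its oxygen; the other molecule, `[CH2:3]=[CH2:13]`, bears only hydrogens on C3 and C13. With its labels, the whole step is drawn as `c1coc([C:10]2=[CH:9][CH2:4][CH2:12][CH:7]=[CH:11]2)c1.[CH2:3]=[CH2:13]>>c1coc(-[c:10]2[cH:11][cH:7][cH:12][cH:4][cH:9]2)c1.[CH3:3][CH3:13]`. As drawn, from left to right, this step is a transfer of two hydrogens from a dihydroarene to an alkene, drawn as one step.

Which atoms of the six-membered ring carry the hydrogens in question? C4 and C12 are neighbouring methylene carbons, each with two hydrogens as drawn and no other group. H4 is one of the two on C4, and H12 is one of the two on C12.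

What lies next to these two carbons? C9 is bonded to C4, and C7 is bonded to C12. The other four ring atoms, C9, C10, C11 and C7, carry the two double bonds of the ring, C10-C9 and C7-C11, and a single bond links C10 to C11. The furan ring therefore stands on a double-bonded ring carbon, one atom away from C4 and two atoms away from C12 by the shortest way round.

Which bonds to hydrogen change? H4-C4 and C12-H12 break, and H4-C3 and H12-C13 form. Each carbon of `[CH2:3]=[CH2:13]` receives one hydrogen: H4 ends on C3 and the former H12 on C13.

What happens among the carbons? C3-C13 drops to a single bond. In the six-membered ring, C4-C12, C4-C9, C12-C7 and C10-C11 gain double-bond character, and C7-C11 and C10-C9, drawn double in the reactant, give up part of theirs.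

What is new in the products? The new ring is a benzene ring carrying the furan ring at C10, with one hydrogen left on each of C4 and C12. The new molecule is ethane, with three hydrogens on each of C3 and C13.

Counted from the separated molecules; in this class two molecules meet at the saddle point; all at B3LYP-D3(BJ)/def2-SVP, geometries and harmonic frequencies too, as ideal gases at 298.15 K and 1 atm each. From electronic to Gibbs free energy a barrier adds three changes: zero-point energy, thermal enthalpy, and entropy times minus the temperature. 22.9 kcal/mol in electronic energy, 31.4 kcal/mol in free energy: a correction of +8.5 kcal/mol. The entropy term alone comes to +11.8 kcal/mol: at the saddle point two molecules move as one unit, and free motion has turned into vibration. Four in five of 33 counted reactions of the class show a correction from +8.5 kcal/mol to +9.8 kcal/mol, median +8.8 kcal/mol; here it lies at the lower end of that range. What to try on a further reaction of the class: add 8.8 kcal/mol, allow a margin of 1.0 kcal/mol; at least four cases in five stayed inside that. This reaction's own sum, 31.7 kcal/mol, misses the computed 31.4 kcal/mol by 0.3 kcal/mol: inside the margin.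

How often such an estimate holds was counted on some computed cases of the class; for further cases it may hold less often.

With the geometries unchanged, a better level, ωB97M-V/def2-TZVP, gives this step an electronic barrier of 34.2 kcal/mol.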